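`FC(F)(F)c1cccc(-[c:10]2[n:2][n:5][cH:9][n:6][n:8]2)c1.CO[C:3]#[CH:7]`

Notes on one step, read from the drawing first. The azine is a six-membered ring holding four nitrogens. Its two reacting carbons sit opposite each other: C10 carries an aryl ring with a trifluoromethyl group, and C9 carries only hydrogen. C10 has N2 and N8 as ring neighbours, and C9 has N5 and N6. On the alkyne, C3 bears the methoxy group and C7 bears hydrogen.

The reaction as drawn: `FC(F)(F)c1cccc(-[c:10]2[n:2][n:5][cH:9][n:6][n:8]2)c1.CO[C:3]#[CH:7]>>CO[C:3]1=[CH:7][C@H:9]2[N:5]=[N:2][C@:10]1(c1cccc(C(F)(F)F)c1)[N:8]=[N:6]2`.

As drawn, from left to right, this step is a Diels-Alder reaction of an azine with an alkyne.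

Two bonds form, C10-C3 and C9-C7. N2-N5 and N8-N6 rise to double bonds, and C3 and C7 stay joined by a double bond in the product.

From these structures, the forecaster reasoned that the trifluoromethylphenyl group and the four ring nitrogens would make the ring a strong acceptor. The forecaster expected this to bring the barrier down from that of the unsubstituted ring, but it reasoned that a terminal alkyne would remain a limited partner. For the overall energy, the forecaster reasoned that two new sigma bonds would replace one alkyne pi bond and a ring stabilisation it judged small. It expected the bicyclic adduct with its two azo units to be stabilised only within limits, and it still expected a clearly downhill step.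

Here the level is ωB97M-V/def2-TZVP//B3LYP-D3(BJ)/def2-SVP in the gas phase, energies are told in electronic energy and a barrier is measured from the separated molecules, save where something else is named.

The saddle point of this step stands at a barrier that comes to 16.0 kcal/mol above the separated molecules, in electronic energy at ωB97M-V/def2-TZVP//B3LYP-D3(BJ)/def2-SVP in the gas phase.

The blind forecast of 17.0 kcal/mol for the barrier in electronic energy above the separated molecules at ωB97M-V/def2-TZVP//B3LYP-D3(BJ)/def2-SVP in the gas phase proved 1.0 kcal/mol too high, which counts as a hit.

Now the kinds of energy, starting from that bare electronic value. Zero-point energy is the vibrational energy a molecule keeps even in its lowest vibrational state. With it counted in, the calculation arrives at a barrier that comes to 17.0 kcal/mol above the separated molecules, in electronic energy with zero-point energy at ωB97M-V/def2-TZVP//B3LYP-D3(BJ)/def2-SVP in the gas phase. Enthalpy comes next, with a barrier that comes to 16.3 kcal/mol above the separated molecules, in enthalpy at ωB97M-V/def2-TZVP//B3LYP-D3(BJ)/def2-SVP in the gas phase. Free energy brings a barrier that comes to 30.1 kcal/mol above the separated molecules, in free energy (harmonic, 1 atm) at ωB97M-V/def2-TZVP//B3LYP-D3(BJ)/def2-SVP in the gas phase. Treating the low modes separately yields a barrier that comes to 30.8 kcal/mol above the separated molecules, in free energy (low modes after Grimme, 1 atm) at ωB97M-V/def2-TZVP//B3LYP-D3(BJ)/def2-SVP in the gas phase. Changing the standard state gives a barrier that comes to 28.2 kcal/mol above the separated molecules, in free energy (harmonic, 1 M) at ωB97M-V/def2-TZVP//B3LYP-D3(BJ)/def2-SVP in the gas phase. The low-mode treatment at that standard state gives a barrier that comes to 28.9 kcal/mol above the separated molecules, in free energy (low modes after Grimme, 1 M) at ωB97M-V/def2-TZVP//B3LYP-D3(BJ)/def2-SVP in the gas phase.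

Same geometries, other levels: the barrier in electronic energy above the separated molecules in the gas phase, always with the saddle point and the minima on both sides as optimised at B3LYP-D3(BJ)/def2-SVP, comes to 9.3 kcal/mol at B3LYP-D3(BJ)/def2-SVP, 12.2 kcal/mol at M06-2X/6-31G(d), 14.6 kcal/mol at ωB97X-D/6-311+G(d,p), 16.7 kcal/mol at ωB97X-D/def2-TZVP and 16.0 kcal/mol at ωB97M-V/def2-TZVP. Taking the first shift, with B3LYP-D3(BJ)/def2-SVP as the reference, M06-2X/6-31G(d)//B3LYP-D3(BJ)/def2-SVP gives a barrier, counted from the separated molecules, that is 2.9 kcal/mol higher, in electronic energy in the gas phase. Next, with B3LYP-D3(BJ)/def2-SVP as the reference, ωB97X-D/6-311+G(d,p)//B3LYP-D3(BJ)/def2-SVP gives a barrier, counted from the separated molecules, that is 5.3 kcal/mol higher, in electronic energy in the gas phase. Last, with B3LYP-D3(BJ)/def2-SVP as the reference, ωB97X-D/def2-TZVP//B3LYP-D3(BJ)/def2-SVP gives a barrier, counted from the separated molecules, that is 7.4 kcal/mol higher, in electronic energy in the gas phase.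

Now where the step leads. The path closes with a reaction energy of -35.5 kcal/mol between the minima at the two ends of the path, in electronic energy at ωB97M-V/def2-TZVP//B3LYP-D3(BJ)/def2-SVP in the gas phase. The geometry's own functional gives a reaction energy of -31.0 kcal/mol between the minima at the two ends of the path, in electronic energy at B3LYP-D3(BJ)/def2-SVP in the gas phase. The step also has a reaction energy of -46.3 kcal/mol between the separate, relaxed molecules of the two sides, in electronic energy at ωB97M-V/def2-TZVP//B3LYP-D3(BJ)/def2-SVP in the gas phase.

The blind forecast of -28.0 kcal/mol for the reaction energy in electronic energy between the separate, relaxed molecules of the two sides at ωB97M-V/def2-TZVP//B3LYP-D3(BJ)/def2-SVP in the gas phase proved 18.3 kcal/mol too high.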